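Two molecules stand on the left of the arrow, `c1ccc([N-:6][N+:8]#[CH:3])cc1` and `COC(=O)O[CH:1]=[CH2:7]`. In the first, C3 carries one hydrogen and is joined by a triple bond to N8, while N6 bears the phenyl ring. In the second, C1 bears the oxygen of the carbonate group and C7 is a bare methylene end.

What must happen to these atoms? The full scheme is `c1ccc([N-:6][N+:8]#[CH:3])cc1.COC(=O)O[CH:1]=[CH2:7]>>COC(=O)O[C@@H:1]1[CH:3]=[N:8][N:6](c2ccccc2)[CH2:7]1`. As drawn, from left to right, this step is a 1,3-dipolar cycloaddition of a nitrile imine to an alkene. Two bonds form, C3-C1 and N6-C7, C1-C7 drops to a single bond, C3-N8 drops to a double bond, and a five-membered ring closes.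

How easy should this be, judged from the structures alone? The forecaster reasoned that a dipole bare at carbon should be highly reactive, with small distortion penalties. It expected a strongly negative reaction energy from two sigma bonds gained for two pi bonds and from a quenched, charge-separated dipole. Some lost conjugation between the phenyl ring and the nitrogen should trim that gain.

Now the height of the saddle point. For what comes, the setting, unless another is named: electronic energy, ωB97M-V/def2-TZVP//B3LYP-D3(BJ)/def2-SVP, the gas phase, with a barrier measured from the separated molecules. The calculation gives a 7.2 kcal/mol barrier above the separated molecules, in electronic energy at ωB97M-V/def2-TZVP//B3LYP-D3(BJ)/def2-SVP in the gas phase. As to that climb, the blind forecast of 10.0 kcal/mol for the barrier in electronic energy above the separated molecules at ωB97M-V/def2-TZVP//B3LYP-D3(BJ)/def2-SVP in the gas phase turned out 2.8 kcal/mol too high.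

From where else can the climb be counted? The two partners also settle into a complex at the reactant end of the path, and from that minimum the saddle point stands at a 12.6 kcal/mol barrier above the complex of the two partners, in electronic energy at ωB97M-V/def2-TZVP//B3LYP-D3(BJ)/def2-SVP in the gas phase. The distance between these two starting points has a figure of its own. Counted from the complex of the two partners the barrier in electronic energy at B3LYP-D3(BJ)/def2-SVP in the gas phase is 7.2 kcal/mol higher than counted from the separated molecules. The depth of the complex is no sharp number here: in a double-zeta basis close partners borrow each other's basis functions, and that lowers both the complex and the transition state by a few kcal/mol against the separated molecules.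

What happens to the same saddle point under other levels of theory? Keeping the structures of the saddle point and of the minima on both sides as B3LYP-D3(BJ)/def2-SVP gave them, the barrier in electronic energy above the separated molecules in the gas phase is 3.8 kcal/mol at B3LYP-D3(BJ)/def2-SVP, 6.3 kcal/mol at M06-2X/6-311+G(d,p), 3.3 kcal/mol at PBE0-D3(BJ)/def2-SVP, 9.1 kcal/mol at ωB97X-D/def2-TZVP and 7.2 kcal/mol at ωB97M-V/def2-TZVP. Each of these can be set against the level that gave the geometry. From B3LYP-D3(BJ)/def2-SVP to M06-2X/6-311+G(d,p)//B3LYP-D3(BJ)/def2-SVP the barrier, counted from the separated molecules, rises by 2.5 kcal/mol; both barriers are in electronic energy in the gas phase. Then, from B3LYP-D3(BJ)/def2-SVP to ωB97X-D/def2-TZVP//B3LYP-D3(BJ)/def2-SVP the barrier, counted from the separated molecules, rises by 5.3 kcal/mol; both barriers are in electronic energy in the gas phase. And from B3LYP-D3(BJ)/def2-SVP to PBE0-D3(BJ)/def2-SVP//B3LYP-D3(BJ)/def2-SVP the barrier, counted from the separated molecules, moves by 0.5 kcal/mol: the two values count as about the same; both barriers are in electronic energy in the gas phase.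

Where does the step lead? The path closes with a reaction energy that comes to -56.1 kcal/mol between the minima at the two ends of the path, in electronic energy at B3LYP-D3(BJ)/def2-SVP in the gas phase. Its two ends also show a reaction energy that comes to -62.7 kcal/mol between the minima at the two ends of the path, in electronic energy at ωB97M-V/def2-TZVP//B3LYP-D3(BJ)/def2-SVP in the gas phase. The two sides carry a reaction energy that comes to -68.0 kcal/mol between the separate, relaxed molecules of the two sides, in electronic energy at ωB97M-V/def2-TZVP//B3LYP-D3(BJ)/def2-SVP in the gas phase. The blind forecast of -56.0 kcal/mol for the reaction energy in electronic energy between the separate, relaxed molecules of the two sides at ωB97M-V/def2-TZVP//B3LYP-D3(BJ)/def2-SVP in the gas phase turned out 12.0 kcal/mol too high.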